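As drawn, the step runs `Cl[C:4]([CH+]/C=[CH:5]/[c:2]1ccccc1)=[CH2:3]>>Cl[C+:4]1C=C[C@@H:5]([c:2]2ccccc2)[CH2:3]1`. The open chain spans five carbon atoms, from C3 to C5. C3 is a methylene end. Its neighbour C4 carries the chlorine atom. The other reacting end, C5, carries one hydrogen and the phenyl group, which is attached through C2. The formal positive charge is drawn on the carbon next to C4 in the reactant and on C4 itself in the product. One new bond is drawn, C3-C5, so a ring closes. C3-C4 drops to a single bond in the same step, as does the double bond from C5 to its neighbouring CH, while the bond between the two CH carbons that link C4 to C5 rises to a double bond. The product `Cl[C+]1C=C[C@@H](c2ccccc2)C1` holds a five-membered ring and is drawn with one stereocentre.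

As drawn, from left to right, this step is a 4 pi electrocyclic ring closure of a pentadienyl cation.

What has to be known before anyone quotes a barrier for this step? How high is the saddle point, counted from which structure, and with which method for the energy? A height needs a convention: energies are given in electronic energy at ωB97M-V/def2-TZVP//B3LYP-D3(BJ)/def2-SVP in the gas phase, unless something else is named, and a barrier is counted from the reactant at its lowest located minimum. On that count, the calculation arrives at a barrier of 13.5 kcal/mol in electronic energy above the reactant at its lowest located minimum at ωB97M-V/def2-TZVP//B3LYP-D3(BJ)/def2-SVP in the gas phase.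

Is that zero also the structure where the path begins? A sceptic has to ask, since a barrier means nothing until its zero is named. The minimum at the reactant end of the path is a starting point of its own. Counted from it, the same saddle point carries a barrier of 6.4 kcal/mol in electronic energy above the minimum at the reactant end of the path at ωB97M-V/def2-TZVP//B3LYP-D3(BJ)/def2-SVP in the gas phase.

Next comes the method. What happens to the height when the geometries stay as they are and only the energy is evaluated anew? On the geometries optimised at B3LYP-D3(BJ)/def2-SVP, the saddle point's and those of the minima on both sides, the barrier in electronic energy above the reactant at its lowest located minimum in the gas phase comes to 17.7 kcal/mol at B3LYP-D3(BJ)/def2-SVP, 14.5 kcal/mol at M06-2X/6-311+G(d,p), 14.6 kcal/mol at M06-2X/6-31G(d), 15.2 kcal/mol at ωB97X-D/def2-SVP and 13.5 kcal/mol at ωB97M-V/def2-TZVP.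

How far does each of these sit from the level that produced the geometries? For the first comparison, going from B3LYP-D3(BJ)/def2-SVP to M06-2X/6-311+G(d,p)//B3LYP-D3(BJ)/def2-SVP, in electronic energy in the gas phase, lowers the barrier, counted from the reactant at its lowest located minimum, by 3.2 kcal/mol. For the second, going from B3LYP-D3(BJ)/def2-SVP to M06-2X/6-31G(d)//B3LYP-D3(BJ)/def2-SVP, in electronic energy in the gas phase, lowers the barrier, counted from the reactant at its lowest located minimum, by 3.1 kcal/mol. For the third, going from B3LYP-D3(BJ)/def2-SVP to ωB97X-D/def2-SVP//B3LYP-D3(BJ)/def2-SVP, in electronic energy in the gas phase, lowers the barrier, counted from the reactant at its lowest located minimum, by 2.5 kcal/mol.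

One question remains: how does the product end of the path stand against the reactant end, and does the answer change with the method?

The step has a -16.1 kcal/mol reaction energy in electronic energy between the minima at the two ends of the path at ωB97M-V/def2-TZVP//B3LYP-D3(BJ)/def2-SVP in the gas phase.

The path also shows a -9.0 kcal/mol reaction energy in electronic energy between the minima at the two ends of the path at B3LYP-D3(BJ)/def2-SVP in the gas phase.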